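Student: What has to happen in `C#C[C:7](=C)[CH2:3][C:9](=O)[OH:1]` for it to split into `O=[C:9]=[CH2:3]` and `C#C[C:7](=C)[OH:1]`, and what does that cost?

Tutor: Read the drawn reactant first. C7 is a vinylic carbon: it carries an ethynyl group, a terminal methylene through a double bond, and the methylene C3. C3 is bonded on its other side to C9, the carbon of the carboxylic acid group. C9 holds a carbonyl oxygen and the hydroxyl oxygen O1. In the products, O1 with its hydrogen sits on C7, while C3 and C9 belong to the other fragment.

That gives the list of changes. C7-O1 forms. C3-C7 breaks. C9-O1 breaks. C3-C9 rises to a double bond. The four atoms C7, C3, C9 and O1 make a ring of four at the saddle point.

What do the distances in this ring look like? The calculation gives C7-O1 at 1.83 Å and C3-C7 at 2.30 Å and C9-O1 at 1.57 Å at the transition state.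

How far has each bond come? A word on terms: by bond order is meant the Wiberg bond order in the IAO basis, by charge the IAO charge, at B3LYP-D3(BJ)/def2-SVP on the data set's geometries. For the carbon-carbon bond, the calculation finds that C3-C7 stands at 68% of its change in bond order at the transition state. For the two bonds to oxygen it finds that C7-O1 stands at 43% of its change in bond order, and that C9-O1 stands at 39% of its change in bond order. How does the carbon-carbon bond stand beside each of the two bonds to oxygen? The calculation finds that C3-C7 is further along than C7-O1 at the transition state. It also finds that C3-C7 is further along than C9-O1 at the transition state. The remaining bond of the ring is found with a bond order of 1.31 for C3-C9 at the transition state.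

Where does the charge sit on the two carbon atoms of that bond? The calculation shows C3 with a charge of -0.47 e and C9 with a charge of 0.47 e.

Does the saddle point look like one side or the other? Over the whole ring, on average the three forming and breaking bonds stand at 50% of their change in bond order, and this is a central transition state.

Now the energies, with the convention stated once: what follows is electronic energy at B3LYP-D3/TZVP in the gas phase wherever nothing else is named, with each barrier counted from the reactant as the data set optimised it on its own. The energies are the RGD1 data set's own, at B3LYP-D3/TZVP; the set assigned the saddle point to this reaction with a trained classifier and reports no path followed from it at a DFT level; bond orders and charges are ours, at B3LYP-D3(BJ)/def2-SVP on the data set's geometries.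

How high is the climb? The calculation gives a barrier of 98.2 kcal/mol in electronic energy at B3LYP-D3/TZVP in the gas phase (above the reactant as the data set optimised it on its own).

How do the two sides compare? It gives a reaction energy of 40.8 kcal/mol in electronic energy at B3LYP-D3/TZVP in the gas phase (between the molecules of the two sides, each as the data set optimised it on its own).

And for the way back, where the two fragments join again, it gives a reverse barrier of 57.5 kcal/mol in electronic energy at B3LYP-D3/TZVP in the gas phase (above the separate products, each as the data set optimised it on its own).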